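For the reaction `CC(C)(C)/[CH:4]=[CH:5]/[CH2:7][SiH:3](C)C>>CC(C)(C)[C@H:4]([SiH:3](C)C)[CH:5]=[CH2:7]`, how far along its path does the saddle point lie, and where does this step stand among the others of its class?

The bond to be made is Si3-C4, and the bond to be broken is Si3-C7. Alongside these, C7-C5 rises to a double bond and C5-C4 drops to a single bond. As drawn, from left to right, this step is a 1,3-silyl shift of an allylsilane.

Start with the reactant. Its carbon chain at the reacting site runs C4, C5, C7, with the double bond between C4 and C5. C4 bears one hydrogen and a tert-butyl group. C5 bears one hydrogen and stands in the middle of the chain. C7 is a methylene carbon, joined to C5 on one side and to the silicon atom Si3 on the other. Si3 carries one hydrogen and two methyl groups, and C7 is its fourth neighbour.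

Now the product. Si3 is bonded to C4, and it still carries its hydrogen and its two methyl groups. C4 now has four different neighbours: one hydrogen, the tert-butyl group, the silyl group and C5. It is a stereocentre, and the product is drawn with one configuration there. C5 keeps its hydrogen and is now joined by a double bond to C7, which has become a methylene end bearing two hydrogens. The product is therefore a vinyl group and a tert-butyl group on the carbon that holds the silicon.

So the silyl group has moved from one end of the chain of three carbons to the other, while the double bond has moved from the C4 end to the C7 end. Four labelled atoms take part: Si3, C4, C5 and C7. The silicon is the one atom that changes its carbon partner, and the tert-butyl group stands on the carbon that receives it. The hydrogen on silicon and both methyl groups stay where they are throughout the step.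

What remains to be answered is where, on the path between these two structures, the saddle point stands.

At B3LYP-D3(BJ)/def2-SVP in the gas phase: electronic energies, counted from the minimum at the reactant end of the path; a bond's progress is the share made of its change in Wiberg bond order between the path's two ends. The step has a barrier of 52.1 kcal/mol and a reaction energy of +4.2 kcal/mol. The saddle point has Si3-C4 at 2.36 Å (bond order 0.27) and Si3-C7 at 2.33 Å (bond order 0.25). There the two forming and breaking bonds have come 51% of their way on the mean; in its class, 45 steps computed alike, the median is 52% and eight of ten lie between 50% and 54%: this step lies at the lower edge of that span, within a point of its end. Cut in two at their median reaction energy, +4.2 kcal/mol, these steps part so: the less uphill half has its saddle points at a median of 51%, the other half at 53%: in this class the bonds have come less far at the saddle points of the less uphill steps; this step is of the less uphill half. Three classes computed alike, in the order of their median reaction energies, each with that median and with the median of how far the bonds have come at its saddle points: a diimide reduction of an alkene, 229 steps: -71.4 kcal/mol, 21%; a four-electron ring opening of a 2H-oxete, 210 steps: -27.6 kcal/mol, 48%; this step's class, 45 steps: +4.2 kcal/mol, 52%. Of every 100 steps of this step's class 0 have the bond in Si3-C4's place further along at the saddle point, 100 the one in Si3-C7's place, and in 0 the two are level or no call can be made; in this step Si3-C7 is the further along. Eight of ten or more of the steps of this step's class keep within 2 points of its median; allow for as much on a next step of the class; less far the less uphill that next step is.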